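`C#C[C@@H:7](C#N)[NH2:9]`

Student: How high is the barrier for moving H7 from C7 onto N9 in `C#C[C@H](N)C#N`, and what does the transition state look like?

Tutor: Let me start with what somebody sees who has only the drawings. On seeing the structures, the forecaster thought of a proton sliding from a carbon onto the nitrogen directly attached to it. As drawn, the step is `C#C[C@@H:7](C#N)[NH2:9]>>C#C[C-:7](C#N)[NH3+:9]`. C7 carries an ethynyl group, a cyano group, the amino nitrogen N9 and the hydrogen H7. C7-H7 breaks and N9-H7 forms. In the product `C#C[C-:7]([NH3+:9])C#N` the carbon C7 is drawn with a negative formal charge and N9 with a positive one. The three reacting atoms C7, N9 and H7 make up a ring of three atoms at the transition state.

Now the forecaster's reasoning. The forecaster argued that the cyano and ethynyl groups should help C7 to carry negative charge. It reasoned that separated charges with no surroundings to support them would still place the product above the neutral reactant. The forecaster concluded that the saddle point should therefore be late. The forecaster pictured H7 over the middle of the carbon-nitrogen bond, so that both partial bonds would be stretched. It expected the forming bond to be the shorter of the two at that point. For the height, the forecaster held that a shift through so small a ring should be costly, that the two groups on C7 would take something off, and that the energy of the product would put something back on.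

Then the calculation. The path runs in one stage. At the saddle point the calculation gives lengths of 1.19 Å for N9-H7 and 1.36 Å for C7-H7 at the transition state. For reference, it gives C7-H7 measuring 1.11 Å at the reactant end of the path, and on the other side N9-H7 measuring 1.04 Å at the product end of the path. The motion across the saddle point has a single imaginary frequency of 1706i cm-1.

To say how far each bond has come we need a convention: by bond order is meant the Wiberg bond order in the IAO basis, by charge the IAO charge, at B3LYP-D3(BJ)/def2-SVP. With that settled, C7-H7 has covered 62% of the way to its product bond order at the transition state, and N9-H7 has covered 55% of the way to its product bond order. For the pair, on average the two forming and breaking bonds stand at 59% of their change in bond order. The charges tell where the electrons go. The calculation gives a charge of -0.02 e on C7 at the reactant end of the path and then a charge of -0.20 e on C7 at the transition state. For the migrating hydrogen it gives a charge of 0.19 e on H7 at the reactant end of the path and then a charge of 0.34 e on H7 at the transition state.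

Now your question about the height, and a convention once more: barriers are counted from the minimum at the reactant end of the path; unless something else is named they are given in electronic energy, in the gas phase, at M06-2X/def2-TZVP//B3LYP-D3(BJ)/def2-SVP. The calculation gives a 63.5 kcal/mol barrier in electronic energy above the minimum at the reactant end of the path at M06-2X/def2-TZVP//B3LYP-D3(BJ)/def2-SVP in the gas phase. For the step as a whole it gives a reaction energy of 32.9 kcal/mol in electronic energy between the minima at the two ends of the path at M06-2X/def2-TZVP//B3LYP-D3(BJ)/def2-SVP in the gas phase. If you ask how the choice of method matters, the same saddle point gives a barrier in electronic energy above the minimum at the reactant end of the path in the gas phase of 60.1 kcal/mol at B3LYP-D3(BJ)/def2-SVP, 63.9 kcal/mol at ωB97M-V/def2-TZVP and 63.5 kcal/mol at M06-2X/def2-TZVP.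

What remains is to go through the guesses one at a time. On the bond to nitrogen, the blind forecast of 1.30 Å for N9-H7 at the transition state came out 0.11 Å too long, which counts as a hit. On the bond to carbon, the forecast of 1.40 Å for C7-H7 came out 0.04 Å too long, which counts as a hit. On the place of the saddle point along the path, the blind forecast that the transition state would be late does not hold: the saddle point is central. On the height, the blind forecast of 58.0 kcal/mol for the barrier in electronic energy above the minimum at the reactant end of the path at M06-2X/def2-TZVP//B3LYP-D3(BJ)/def2-SVP in the gas phase came out 5.5 kcal/mol too low.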